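The question is how the step `CCC[C:7]#[N+:6][S-:9].CS[CH:1]=[CH2:8]>>CCC[C:7]1=[N:6][S:9][C@H:1](SC)[CH2:8]1` runs from its reactant end to its product end, where its transition state lies and how high its barrier is.

Start with the groups on the reacting atoms. In the nitrile sulfide, C7 carries a propyl chain and is joined by a triple bond to N6. N6 bears the formal positive charge and carries S9, which bears the formal negative charge and has no other substituent. In the alkene, C1 carries a methylsulfanyl group through its sulfur atom, along with one hydrogen, and its double-bond partner C8 is a bare methylene end with two hydrogens. So one terminal atom of the chain C7, N6, S9 is a carbon with an alkyl group and the other is a lone sulfur, and the two alkene carbons differ as well: one is substituted, the other is not.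

The drawn product pairs C7 with C8 and S9 with C1. Two bonds form, C7-C8 and S9-C1. C8-C1 drops to a single bond. C7-N6 is drawn as a triple bond on the left and as a double bond on the right. The formal charges on N6 and S9 are gone on the right. The product holds a five-membered ring. Its ring atoms, read round from the carbon with the propyl chain, are C7, N6, S9, C1 and C8, and the methylsulfanyl group stays on C1.

The step drawn here, read from left to right, is a 1,3-dipolar cycloaddition of a nitrile sulfide to an alkene.

Two things are open: the place of the transition state and the height of the barrier. The bond orders are of Wiberg's kind, in the IAO basis. For the energies that now enter, barriers are counted from the complex of the two partners; unless something else is named they are given in electronic energy, in the gas phase, at B3LYP-D3(BJ)/def2-SVP. Along the path the bonds change in one stage.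

Where does the transition state lie? The transition state comes at 27% of the stretch of the path in which the bonds change, and judged by how far the bond changes have come, the transition state is early.

How high is the barrier? The calculation finds a barrier in electronic energy above the complex of the two partners at B3LYP-D3(BJ)/def2-SVP in the gas phase that comes to 11.6 kcal/mol. Beside it stands a barrier in electronic energy above the complex of the two partners at ωB97M-V/def2-TZVP//B3LYP-D3(BJ)/def2-SVP in the gas phase that comes to 16.1 kcal/mol.

On the path, the atoms to look at are C7 and C8 on one side, S9 and C1 on the other. At 26% of the stretch of the path in which the bonds change the electronic energy at B3LYP-D3(BJ)/def2-SVP in the gas phase is 11.6 kcal/mol above the complex of the two partners, with C7-C8 at 2.17 Å (bond order 0.31), S9-C1 at 2.99 Å (0.19).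

Turn again to the same four atoms, C7, C8, S9 and C1. At 50% of that stretch the energy is 2.0 kcal/mol, with C7-C8 at 1.72 Å (bond order 0.78), S9-C1 at 2.81 Å (0.46).

At 50% of that stretch the path is not yet at its end: the energy there lies 35.2 kcal/mol above the minimum at the product end of the path. The calculation gives a reaction energy of -33.2 kcal/mol in electronic energy between the minima at the two ends of the path at B3LYP-D3(BJ)/def2-SVP in the gas phase. B3LYP-D3(BJ)/def2-SVP puts this step's reaction energy too high: on the same geometries ωB97M-V/def2-TZVP gives -41.3 kcal/mol.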